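Problem. The five-membered ring `OC1CN=CO1` comes apart into `O=CO` and `C1=NC1`; with labels on the reacting atoms the step is `O[CH:2]1[O:3][CH:6]=N[CH2:9]1>>O[CH:2]=[O:3].N1=[CH:6][CH2:9]1`. Unless something else is named, an energy here is an electronic energy at B3LYP-D3/TZVP in the gas phase, and a barrier is counted from the reactant as the data set optimised it on its own. The energies are the RGD1 data set's own, at B3LYP-D3/TZVP; the set assigned the saddle point to this reaction with a trained classifier and reports no path followed from it at a DFT level; bond orders and charges are ours, at B3LYP-D3(BJ)/def2-SVP on the data set's geometries. How high is the barrier, and what are the lengths of C9-C6, C2-C9 and C6-O3 at the transition state?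

Solution. I read the drawn structures before anything else. The reactant is a ring of five atoms: C2, which carries the hydroxyl group, then O3, then C6, then the nitrogen, then the methylene C9, which is bonded back to C2. C6 is doubly bonded to the nitrogen, and that double bond is drawn in the product as well. On the product side C2 and O3 sit in one molecule, with the hydroxyl group still on C2. C6, C9 and the nitrogen sit in the other, a ring of three atoms.

Which bonds have to change? C2-C9 breaks and C6-O3 breaks. C9-C6 forms, and this new bond closes the three-membered ring. C2-O3 rises to a double bond. The nitrogen keeps both of its neighbours.

What kind of transition state does that give? The reacting atoms C2, O3, C6 and C9 form a ring of four atoms.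

How long are the three forming and breaking bonds at the saddle point? The calculation gives lengths of 1.61 Å for C9-C6 and 1.79 Å for C2-C9 and 1.88 Å for C6-O3 at the transition state.

How far has each bond changed there? A note on definitions for later: the bond orders are of Wiberg's kind, in the IAO basis and the charges are IAO charges, at B3LYP-D3(BJ)/def2-SVP on the data set's geometries. For the new bond, C9-C6 has made 64% of its change in bond order at the transition state. For the two breaking bonds, C2-C9 has made 37% of its change in bond order, and C6-O3 has made 65% of its change in bond order. Between the two carbon-carbon bonds the calculation finds that C9-C6 is further along than C2-C9 at the transition state. And what of the carbonyl bond? The calculation gives a bond order of 1.20 for C2-O3 at the transition state. Where does the saddle point stand overall? By the average, the three forming and breaking bonds have made 55% of their change in bond order on average, and the saddle point is central.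

How high is the climb? The calculation gives a barrier of 98.4 kcal/mol in electronic energy at B3LYP-D3/TZVP in the gas phase (above the reactant as the data set optimised it on its own).

What does the step cost or pay back overall? The calculation gives a reaction energy of 43.7 kcal/mol in electronic energy at B3LYP-D3/TZVP in the gas phase (between the molecules of the two sides, each as the data set optimised it on its own).

And for the back reaction, from the two products? There the calculation gives a reverse barrier of 54.7 kcal/mol in electronic energy at B3LYP-D3/TZVP in the gas phase (above the separate products, each as the data set optimised it on its own).

Answer: a barrier of 98.4 kcal/mol in electronic energy at B3LYP-D3/TZVP in the gas phase (above the reactant as the data set optimised it on its own); C9-C6 at 1.61 Å and C2-C9 at 1.79 Å and C6-O3 at 1.88 Å at the transition state.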